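Read this step from the groups at its reacting atoms: `C1CO[B:5]([CH2:4][C:6]#[CH:8])O1.C1CC1[CH:2]=[O:7]>>C1CO[B:5]([O:7][C@H:2](C2CC2)[CH:8]=[C:6]=[CH2:4])O1`. As drawn, from left to right, this step is a propargylboration of an aldehyde, in which the far end of the triple bond takes the carbonyl carbon over a ring of six. What sits on the left? One molecule is `[CH:8]#[C:6][CH2:4][B:5]1OCCO1`, where B5 belongs to a five-membered ring with two oxygens and its third bond runs to the methylene carbon C4. Next to C4 stands C6, joined by a triple bond to the terminal carbon C8. The other molecule is `[O:7]=[CH:2]C1CC1`, an aldehyde with C2 as its carbonyl carbon and O7 as its carbonyl oxygen. A cyclopropyl group sits on C2. And what stands on the right? You find one molecule, `[CH2:4]=[C:6]=[CH:8][C@H:2]([O:7][B:5]1OCCO1)C1CC1`. Which bonds are new? C8-C2 forms between the alkyne end and the carbonyl carbon, and B5-O7 forms between boron and the carbonyl oxygen. Which bond is gone? C4-B5 breaks, which parts boron from the methylene carbon. What happens to the drawn multiple bonds? O7-C2 drops to a single bond. C8-C6 drops to a double bond. C6-C4 rises to a double bond. C8, C6 and C4 make up an allene in the product, with C4 as its methylene end. And what is new at C2? The product is drawn with a defined configuration at that carbon. The level is B3LYP-D3(BJ)/def2-SVP in the gas phase, for geometries and harmonic frequencies too; in this class two molecules become one; each reaction energy is the difference between the separate, relaxed molecules of the two sides: what the product side has, less what the reactant side has. A correction of +3.2 kcal/mol leads from this step's reaction energy of -42.9 kcal/mol in electronic energy to -39.7 kcal/mol with zero-point energy. Zero-point energy is what vibrations hold even at absolute zero; two molecules end as one, so free motion has turned into further vibrations, and the product side holds more zero-point energy. Over all 22,029 computed steps in which two molecules become one, whatever their class, none larger than 28 non-hydrogen atoms, the median correction is +4.5 kcal/mol, four in five from +3.4 kcal/mol to +5.6 kcal/mol; a step of an unknown class can go by this: add 4.5 kcal/mol to its electronic reaction energy, give or take 1.1 kcal/mol. That count is mostly of cycloadditions, though, and a whole class of any kind can lie outside its margin. Among 34 counted steps of this class the median correction is +3.6 kcal/mol; +3.1 kcal/mol to +4.2 kcal/mol holds four in five; this step's own correction lies inside that range. The class's rule gives a further step's reaction energy with zero-point energy as its electronic reaction energy plus 3.6 kcal/mol, give or take 0.6 kcal/mol (how far that range reaches from its median); the margins told here describe the correction's spread, not the reaction energy's accuracy. On this step the coarser rule gives -38.4 kcal/mol against -39.7 kcal/mol computed: 1.3 kcal/mol apart, outside the coarser rule's margin of 1.1 kcal/mol. With the class known, -42.9 kcal/mol plus 3.6 kcal/mol comes to -39.3 kcal/mol, which leaves 0.4 kcal/mol to the computed -39.7 kcal/mol, inside the class's margin of 0.6 kcal/mol; here the class's rule comes nearer.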